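Notes for later, one step only. Start at the reactant end, every bond still as drawn: `C[Si](C)(C)[C:7]1=[CH:1][CH2:9][CH2:11][CH:6]=[CH:4]1.Cl[C:13]#[CH:8]>>C[Si](C)(C)[c:7]1[cH:1][cH:9][cH:11][cH:6][cH:4]1.Cl[CH:13]=[CH2:8]`. As drawn, from left to right, this step is a transfer of two hydrogens from a cyclohexadiene to an alkyne, drawn as one step.

On the left, `C[Si](C)(C)[C:7]1=[CH:1][CH2:9][CH2:11][CH:6]=[CH:4]1` has a ring of six carbons. C7 carries the trimethylsilyl group and has a double bond to C1, and C4 has a double bond to C6. C9 and C11 are the two saturated ring carbons, bonded to each other, with C9 next to C1 and C11 next to C6. H9 sits on C9 and H11 on C11, and each of these carbons holds a second hydrogen that stays where it is. The other molecule, `[CH:8]#[C:13]Cl`, has a triple bond between C13 and C8, with the chlorine on C13 and a hydrogen on C8. On the right stand `C[Si](C)(C)[c:7]1[cH:1][cH:9][cH:11][cH:6][cH:4]1` and `[CH2:8]=[CH:13]Cl`. H9 goes from C9 to C8 and H11 goes from C11 to C13. So two bonds form, H9-C8 and H11-C13, and two break, H9-C9 and C11-H11. Both hydrogens come off neighbouring ring carbons and both land on the two carbons of C8-C13, which is a double bond in `C=CCl`.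

Bookkeeping for everything below: unless something else is named, barriers are counted from the complex of the two partners and given in electronic energy, in the gas phase, at B3LYP-D3(BJ)/def2-SVP. Alongside that, bond orders are Wiberg bond orders in the IAO basis.

Take H9 and H11 and the carbons on either side of them: at 27% of the stretch of the path in which the bonds change, the electronic energy at B3LYP-D3(BJ)/def2-SVP in the gas phase is 22.1 kcal/mol above the complex of the two partners, with H9-C8 at 1.75 Å (bond order 0.11), H11-C13 at 1.74 Å (0.11), H9-C9 at 1.13 Å (0.81), C11-H11 at 1.13 Å (0.81).

Where does the transition state lie? The transition state is reached at 44% of the stretch of the path in which the bonds change. Early or late is judged here by the bond orders: on average the four forming and breaking bonds have come 31% of their way at the transition state (early under 40%, late over 60%), which makes it early; the place on the way, in per cent of the stretch, is a second measure.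

How high does it stand? The calculation gives a barrier that comes to 26.2 kcal/mol in electronic energy above the complex of the two partners at B3LYP-D3(BJ)/def2-SVP in the gas phase. Beside it, the calculation has a barrier that comes to 35.5 kcal/mol in electronic energy above the complex of the two partners at ωB97M-V/def2-TZVP//B3LYP-D3(BJ)/def2-SVP in the gas phase.

Then, beyond the saddle point, H9-C8 and H11-C13 again, with H9-C9 and C11-H11 beside them: at 50% of the stretch of the path in which the bonds change, the electronic energy at B3LYP-D3(BJ)/def2-SVP in the gas phase is 24.5 kcal/mol above the complex of the two partners, with H9-C8 at 1.47 Å (bond order 0.40), H11-C13 at 1.42 Å (0.41), H9-C9 at 1.31 Å (0.52), C11-H11 at 1.31 Å (0.51).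

From the point at 50% of that stretch the energy has 89.1 kcal/mol yet to fall to the minimum at the product end of the path. The step has a reaction energy of -64.6 kcal/mol in electronic energy between the minima at the two ends of the path at B3LYP-D3(BJ)/def2-SVP in the gas phase.

Do H11-C13 and H9-C8 change together or one after the other? Along the path H11-C13 and H9-C8 change together. And C11-H11 and H9-C9, do they change together or one after the other? Along the path C11-H11 and H9-C9 change together.

H9 stands between C9 and C8 on the way: how do H9-C9 and H9-C8 compare at the transition state? H9-C9 and H9-C8 are about equally far along at the transition state. And H11, between C11 and C13, how do C11-H11 and H11-C13 compare there? At the transition state, C11-H11 and H11-C13 are about equally far along. Along the path the bonds change in one stage.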